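The question is how high the barrier of the endo step `c1ccc(-[c:1]2o[cH:7][cH:9][cH:5]2)cc1.N#C/[CH:3]=[CH:2]/Cl>>N#C[C@@H:3]1[C@@:1]2(c3ccccc3)O[C@H:7]([CH:9]=[CH:5]2)[C@H:2]1Cl` stands and how far its two forming bonds have come at the transition state.

The forecaster reasoned that a furan ring should be a poor diene for this cycloaddition, and that its aromatic character would have to go. It reasoned that the cyano group and the chlorine on the alkene should help, and that the phenyl group on C1 would donate mildly into the diene. The forecaster expected a barrier typical of a furan diene with a singly activated alkene.

The drawn structures settle what must change. C1-C3 and C7-C2 form, C5-C9 gains double-bond character, C1-C5 and C9-C7 drop to single bonds, and C3-C2 drops to a single bond. The ring oxygen ends up bridging C1 and C7. C1 bears the phenyl group, C3 the cyano group and C2 the chlorine.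

The forecaster argued that a bond between two substituted centres should lag, so C1-C3 would be the longer and less formed of the two. It expected the shorter, more advanced bond to be C7-C2, the link between the unsubstituted diene end and the carbon bearing chlorine. The forecaster judged that the transition state should be central, given the lost aromatic character and a reaction that would release only a moderate amount of energy.

Now the calculation. Partner A is `c1ccc(-[c:1]2[cH:5][cH:9][cH:7]o2)cc1`, which bears C1, C5, C7 and C9, and partner B is `N#C/[CH:3]=[CH:2]/Cl`, which bears C2 and C3. The bond orders are of Wiberg's kind, in the IAO basis and the charges are IAO charges, at B3LYP-D3(BJ)/def2-SVP.

The optimised transition state has a C1-C3 distance of 2.39 Å at the transition state. The forecast of 2.35 Å for C1-C3 came out 0.04 Å too short, which counts as a hit. The other new bond comes in with a C7-C2 distance of 1.91 Å. The forecast of 2.18 Å for C7-C2 came out 0.27 Å too long. For comparison, the same two bonds stand at a C1-C3 distance of 1.60 Å at the product end of the path and a C7-C2 distance of 1.56 Å.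

Bond orders take the question further, and the bond order of C1-C3 at the transition state, 0.27, is smaller than that of C7-C2, 0.57. Within the old furan ring the transition state has C5-C9 with a bond order of 1.60 at the transition state, C1-C5 with a bond order of 1.24 and C9-C7 with a bond order of 1.21. Between the alkene carbons stands C3-C2 with a bond order of 1.31.

Electrons move between the molecules as well: partner A has given up 0.25 e of charge at the transition state, and partner B has taken up 0.25 e of charge at the transition state. Atom by atom, the calculation pairs C1 with a charge of 0.16 e at the reactant end of the path with C1 with a charge of 0.22 e at the transition state. It also pairs C3 with a charge of -0.19 e at the reactant end of the path with C3 with a charge of -0.25 e at the transition state.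

How far has each forming bond come? C1-C3 has made 30% of its change in bond order, and C7-C2 has made 59% of its change in bond order. On average the two forming bonds stand at 45% of their change in bond order. The blind forecast that the transition state would be central holds: the transition state is central. As for the course of the reaction, the path runs in one stage, and along the path C7-C2 changes before C1-C3.

The energies remain, and they need a convention. The level is ωB97M-V/def2-TZVP//B3LYP-D3(BJ)/def2-SVP in the gas phase and the energies are given in electronic energy, unless something else is named; a barrier is counted from the separated molecules. The cost of bending each molecule into its final shape at the saddle point comes in here: the electronic distortion energy of partner B at B3LYP-D3(BJ)/def2-SVP in the gas phase, 17.8 kcal/mol, is smaller than that of partner A, 20.2 kcal/mol. The 20.2 kcal/mol of electronic energy to distort partner A, the 17.8 kcal/mol of electronic energy to distort partner B and the electronic interaction energy of -22.7 kcal/mol between them add up to the barrier of 15.3 kcal/mol in electronic energy above the separated molecules at B3LYP-D3(BJ)/def2-SVP in the gas phase. Across the step as a whole there is a reaction energy in electronic energy between the separate, relaxed molecules of the two sides at ωB97M-V/def2-TZVP//B3LYP-D3(BJ)/def2-SVP in the gas phase that comes to -13.5 kcal/mol. For the climb itself, the answer to the exam question is an 18.3 kcal/mol barrier in electronic energy above the separated molecules at ωB97M-V/def2-TZVP//B3LYP-D3(BJ)/def2-SVP in the gas phase. The blind forecast of 24.0 kcal/mol for the barrier in electronic energy above the separated molecules at ωB97M-V/def2-TZVP//B3LYP-D3(BJ)/def2-SVP in the gas phase came out 5.7 kcal/mol too high.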